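Look at what sits on the reacting atoms in `C/[CH:8]=[CH:3]/[CH:4]=[CH2:1].C[C:9]1=[CH:6]CCC1=O>>C[C@H:8]1[CH:3]=[CH:4][CH2:1][C@@:9]2(C)C(=O)CC[C@@H:6]12`. On the open chain, C8 carries a methyl group, while C1 is a plain methylene end with only hydrogens on it. On the ring partner, C9 carries a methyl group and stands right next to the ketone carbon of a five-membered ring. C6, its partner across the double bond, carries one hydrogen and is joined to a ring methylene. Two new bonds must form, C1-C9 and C8-C6. C1-C4 and C3-C8 each drop to a single bond, C4-C3 rises to a double bond, and C9-C6 drops to a single bond. The product has a new six-membered ring fused to the five-membered one, and C9 ends up bonded to four carbons.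

As drawn, from left to right, this step is a Diels-Alder reaction.

The saddle point and the minima on both sides were optimised at B3LYP-D3(BJ)/def2-SVP. At the saddle point the reacting atoms form a ring of six atoms, in the endo shape. Every other level here is a single point on those geometries. How high is the barrier for a chemist planning this step, and what do B3LYP/6-31G(d) and M06-2X/6-31G(d) make of it?

The setting, unless another is named: electronic energy, B3LYP-D3(BJ)/def2-SVP, the gas phase, with a barrier measured from the separated molecules. The optimised structures themselves carry a barrier that comes to 15.5 kcal/mol in electronic energy above the separated molecules at B3LYP-D3(BJ)/def2-SVP in the gas phase. The first single point gives a barrier that comes to 28.7 kcal/mol in electronic energy above the separated molecules at B3LYP/6-31G(d)//B3LYP-D3(BJ)/def2-SVP in the gas phase. The second single point comes out with a barrier that comes to 17.5 kcal/mol in electronic energy above the separated molecules at M06-2X/6-31G(d)//B3LYP-D3(BJ)/def2-SVP in the gas phase.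

Now the balance between the two sides of the equation. For the level of the optimisation, the calculation has a -35.0 kcal/mol reaction energy in electronic energy between the separate, relaxed molecules of the two sides at B3LYP-D3(BJ)/def2-SVP in the gas phase. The first single point has a -22.2 kcal/mol reaction energy in electronic energy between the separate, relaxed molecules of the two sides at B3LYP/6-31G(d)//B3LYP-D3(BJ)/def2-SVP in the gas phase. The second single point has a -41.4 kcal/mol reaction energy in electronic energy between the separate, relaxed molecules of the two sides at M06-2X/6-31G(d)//B3LYP-D3(BJ)/def2-SVP in the gas phase.

What separates each single-point barrier from the one at the level of the optimisation? Taking the levels in the same order, from B3LYP-D3(BJ)/def2-SVP to B3LYP/6-31G(d)//B3LYP-D3(BJ)/def2-SVP the barrier, counted from the separated molecules, rises by 13.2 kcal/mol; both barriers are in electronic energy in the gas phase. For the remaining level, from B3LYP-D3(BJ)/def2-SVP to M06-2X/6-31G(d)//B3LYP-D3(BJ)/def2-SVP the barrier, counted from the separated molecules, rises by 2.0 kcal/mol; both barriers are in electronic energy in the gas phase.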